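Start with the groups on the reacting carbons. In the furan `Clc1ccco1`, written with labels as `Cl[c:9]1o[cH:7][cH:2][cH:5]1`, C9 carries a chlorine and is joined to the ring oxygen; C7, on the other side of that oxygen, carries a hydrogen. C5 and C2 are the two inner carbons of the diene unit. In the alkene partner `O=C/C=C/Cl`, with labels `O=C/[CH:6]=[CH:8]/Cl`, C6 bears the aldehyde group and C8 bears a chlorine.

The product `O=C[C@H:6]1[C@:9]2(Cl)O[C@@H:7]([CH:2]=[CH:5]2)[C@@H:8]1Cl` tells which bonds are made. C9-C6 forms, and this joins the chlorinated furan carbon to the carbon next to the aldehyde. C7-C8 forms as well, and this joins the unsubstituted furan end to the chlorinated alkene carbon. C6-C8 drops to a single bond. C9-C5 drops to a single bond, C2-C7 drops to a single bond, and C5-C2 rises to a double bond. The oxygen stays as a bridge between C9 and C7.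

At the saddle point the reacting atoms form a ring of six atoms, and the approach is endo with the aldehyde partner s-cis. All structures along the step, the saddle point and the minima on both sides, were optimised at B3LYP-D3(BJ)/def2-SVP; the remaining levels are energies evaluated on those structures.

How high is the climb, and how does the number depend on the level named with it? A word on conventions comes before any energy: barriers are counted from the separated molecules; unless something else is named they are given in electronic energy, in the gas phase, at B3LYP-D3(BJ)/def2-SVP. For the geometry's own level the calculation gives a barrier in electronic energy above the separated molecules at B3LYP-D3(BJ)/def2-SVP in the gas phase that comes to 13.9 kcal/mol, and alongside it stands a -9.7 kcal/mol reaction energy in electronic energy between the separate, relaxed molecules of the two sides at B3LYP-D3(BJ)/def2-SVP in the gas phase.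

What does another basis set of like size give? The single points yield a barrier in electronic energy above the separated molecules at B3LYP-D3(BJ)/6-31G(d)//B3LYP-D3(BJ)/def2-SVP in the gas phase that comes to 13.5 kcal/mol. Set against the starting value, in electronic energy in the gas phase, the change from B3LYP-D3(BJ)/def2-SVP to B3LYP-D3(BJ)/6-31G(d)//B3LYP-D3(BJ)/def2-SVP moves the barrier, counted from the separated molecules, by 0.4 kcal/mol, which counts as about the same. The product side comes with a -12.1 kcal/mol reaction energy in electronic energy between the separate, relaxed molecules of the two sides at B3LYP-D3(BJ)/6-31G(d)//B3LYP-D3(BJ)/def2-SVP in the gas phase.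

Next is the triple-zeta basis, for which the computed result is a barrier in electronic energy above the separated molecules at B3LYP-D3(BJ)/def2-TZVP//B3LYP-D3(BJ)/def2-SVP in the gas phase that comes to 18.0 kcal/mol. Here in electronic energy in the gas phase, the change from B3LYP-D3(BJ)/def2-SVP to B3LYP-D3(BJ)/def2-TZVP//B3LYP-D3(BJ)/def2-SVP raises the barrier, counted from the separated molecules, by 4.1 kcal/mol. With it goes a -4.6 kcal/mol reaction energy in electronic energy between the separate, relaxed molecules of the two sides at B3LYP-D3(BJ)/def2-TZVP//B3LYP-D3(BJ)/def2-SVP in the gas phase.

The remaining level changes the functional too, and it returns a barrier in electronic energy above the separated molecules at M06-2X/6-311+G(d,p)//B3LYP-D3(BJ)/def2-SVP in the gas phase that comes to 16.7 kcal/mol. The energy balance of the step is a -15.1 kcal/mol reaction energy in electronic energy between the separate, relaxed molecules of the two sides at M06-2X/6-311+G(d,p)//B3LYP-D3(BJ)/def2-SVP in the gas phase. For the climb, in electronic energy in the gas phase, the change from B3LYP-D3(BJ)/def2-SVP to M06-2X/6-311+G(d,p)//B3LYP-D3(BJ)/def2-SVP raises the barrier, counted from the separated molecules, by 2.7 kcal/mol.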